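`C[CH:9]=[C:8]=O.O=[C:6]=[CH:5]F`

Start with the drawing. C9 bears a methyl group and a hydrogen, and its neighbour C8 bears the oxygen of the ketene `C[CH:9]=[C:8]=O`. C5 bears a fluorine and a hydrogen, and its neighbour C6 bears the oxygen of the ketene `O=[C:6]=[CH:5]F`. Two bonds must form, C9-C6 and C8-C5, so each substituted carbon of one molecule meets the carbonyl carbon of the other. C9-C8 drops to a single bond, and C5-C6 drops to a single bond. The product `C[C@H]1C(=O)[C@H](F)C1=O` has a four-membered ring of carbon atoms, with the methyl group and the fluorine each on a ring carbon between two carbonyl groups.

The step drawn here, read from left to right, is a [2+2] cycloaddition of two ketenes to a cyclobutane-1,3-dione.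

How high is the barrier of this step? That question is incomplete until three others are answered. Which kind of energy is meant? Which level of theory? Which medium? A sceptic wants the convention stated ahead of any value. What follows is electronic energy at ωB97M-V/def2-TZVP on geometries from B3LYP-D3(BJ)/def2-SVP in the gas phase wherever nothing else is named, with each barrier counted from the separated molecules. On that convention the step has a barrier in electronic energy above the separated molecules at ωB97M-V/def2-TZVP//B3LYP-D3(BJ)/def2-SVP in the gas phase that comes to 7.8 kcal/mol.

What happens to this value once the vibrations enter? Next in line is a barrier in electronic energy with zero-point energy above the separated molecules at ωB97M-V/def2-TZVP//B3LYP-D3(BJ)/def2-SVP in the gas phase that comes to 9.6 kcal/mol. And with the thermal terms of enthalpy? The step then shows a barrier in enthalpy above the separated molecules at ωB97M-V/def2-TZVP//B3LYP-D3(BJ)/def2-SVP in the gas phase that comes to 8.8 kcal/mol. What about free energy? Here the calculation has a barrier in free energy (harmonic, 1 atm) above the separated molecules at ωB97M-V/def2-TZVP//B3LYP-D3(BJ)/def2-SVP in the gas phase that comes to 21.6 kcal/mol.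

Does the handling of soft vibrations matter? The treatment of low modes after Grimme places the entropy of each vibration between that of a harmonic oscillator and that of a free rotor, the softer the vibration the closer to the rotor, while zero-point energy and enthalpy stay harmonic. With that treatment the step has a barrier in free energy (low modes after Grimme, 1 atm) above the separated molecules at ωB97M-V/def2-TZVP//B3LYP-D3(BJ)/def2-SVP in the gas phase that comes to 21.9 kcal/mol.

Which standard state is meant? Harmonic vibrations give a barrier in free energy (harmonic, 1 M) above the separated molecules at ωB97M-V/def2-TZVP//B3LYP-D3(BJ)/def2-SVP in the gas phase that comes to 19.7 kcal/mol. The treatment of low modes gives a barrier in free energy (low modes after Grimme, 1 M) above the separated molecules at ωB97M-V/def2-TZVP//B3LYP-D3(BJ)/def2-SVP in the gas phase that comes to 20.0 kcal/mol.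

All of this rests on one set of geometries. What happens if those geometries stay and the level of the energy changes? The barrier in electronic energy above the separated molecules in the gas phase, always with the saddle point and the minima on both sides as optimised at B3LYP-D3(BJ)/def2-SVP, comes to 4.3 kcal/mol at B3LYP-D3(BJ)/def2-SVP, 8.0 kcal/mol at B3LYP/6-31G(d), 6.6 kcal/mol at M06-2X/6-311+G(d,p), 6.8 kcal/mol at ωB97X-D/def2-SVP and 7.8 kcal/mol at ωB97M-V/def2-TZVP. Each level can also be set against the level of the geometry itself. In electronic energy in the gas phase, the change from B3LYP-D3(BJ)/def2-SVP to B3LYP/6-31G(d)//B3LYP-D3(BJ)/def2-SVP raises the barrier, counted from the separated molecules, by 3.6 kcal/mol. In the same comparison, in electronic energy in the gas phase, the change from B3LYP-D3(BJ)/def2-SVP to M06-2X/6-311+G(d,p)//B3LYP-D3(BJ)/def2-SVP raises the barrier, counted from the separated molecules, by 2.3 kcal/mol. The third comparison is this one: in electronic energy in the gas phase, the change from B3LYP-D3(BJ)/def2-SVP to ωB97X-D/def2-SVP//B3LYP-D3(BJ)/def2-SVP raises the barrier, counted from the separated molecules, by 2.5 kcal/mol.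

One question remains: does a continuum around the molecules move the barrier? Going from the gas phase to a conductor-like polarizable continuum model of toluene at B3LYP-D3(BJ)/def2-SVP, in electronic energy, lowers the barrier, counted from the separated molecules, by 3.6 kcal/mol. Staying with that solvent, going from the gas phase to the SMD (solvation model based on density) continuum model of toluene at B3LYP-D3(BJ)/def2-SVP, in electronic energy, lowers the barrier, counted from the separated molecules, by 3.5 kcal/mol. Changing the solvent, going from the gas phase to a conductor-like polarizable continuum model of acetonitrile at B3LYP-D3(BJ)/def2-SVP, in electronic energy, lowers the barrier, counted from the separated molecules, by 7.0 kcal/mol. Staying with that one, going from the gas phase to the SMD (solvation model based on density) continuum model of acetonitrile at B3LYP-D3(BJ)/def2-SVP, in electronic energy, lowers the barrier, counted from the separated molecules, by 7.8 kcal/mol.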